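How high is the barrier that this ring must cross? The drawing locates the motion: `c1ncc(OC)cc1Oc1cc(NC(NC)=O)nc[c:8]1[C@H:7]1[C@H:2]([CH2:6][CH2:4][O:9][CH2:1]1)[OH:3]`. The moving part is the ring C7-C1-O9-C4-C6-C2, closed by the bond from C2 back to C7, with O9 as its one ring oxygen. What happens here is a tetrahydropyran ring leaving its chair. C7 carries a pyridine ring through C8, and that pyridine bears a methylurea and an aryloxy group, while the neighbouring C2 carries the hydroxyl O3-H3. A neural network potential named OrbMol v2 produced the geometries and energies.

The forecaster took the starting chair to be comfortable, with the pyridyl group on C7 equatorial and the hydroxyl O3 on C2 axial and gauche to it, and thought H3 might lean toward the aryl π face or the aryloxy oxygen in a weak contact that distortion could partly lose. It reasoned that O9 softened the ring, its shorter bonds and missing axial hydrogens trimming the torsional cost, and placed the baseline near the usual value for such rings. It then saw that a boat-like form could carry O3 into a flagpole-like position over O9, letting H3 bond across the ring to that oxygen, a real gas-phase gain that would offset the lost aryl contact. The pyridyl group on C7, it judged, could stay pseudo-equatorial in a suitable twist, though its bulk would add some strain as the C7-C2 torsion eclipsed on the way. That eclipsing was thought to hold the barrier near the parent value, with only slight relief from early turning of the hydroxyl. It therefore settled on a barrier just under the parent value and a twist-boat end form well above the start.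

The calculation begins from the drawn form. In the chair, C8 on C7 is equatorial and O3 on C2 is axial, and a chair with an axial group need not be the lower of the ring's two chairs. From the chair the ring goes over to a boat-like form. The scale is gas-phase electronic energy, from the starting form. The path between these forms crosses a 10.1 kcal/mol barrier. A single starting conformer lies behind the barrier. For the barrier the forecast stood at 9.8 kcal/mol, 0.3 kcal/mol too low. The second minimum sits 3.2 kcal/mol above the first, and that leaves 6.9 kcal/mol for the reverse step. The guess for the end minus the start, 4.5 kcal/mol, turned out 1.3 kcal/mol too high. The distance H3···O9 is 3.6 Å in the chair, 3.0 Å at the transition state and 2.2 Å in the boat-like form. The group joined through C2-O3 turns as well. The potential stands in for ωB97M-V in def2-TZVPD. The total pucker of the ring goes from 0.58 Å in the chair to 0.55 Å at the transition state and to 0.78 Å in the boat-like form. This is the first leg of a ring inversion; the way on to the other chair was not computed.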